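The question is what the barrier of the ring closure `N/[C:2](O)=[C:1](\N)[CH:8]=[O:7]>>N[C:2]1(O)[O:7][CH:8]=[C:1]1N` comes to in two kinds of calculation on one set of geometries, where this step stands in its class, and what allowance a next step of the class needs. In the reactant `N/[C:2](O)=[C:1](\N)[CH:8]=[O:7]`, C2 bears an amino group and a hydroxyl group, C1 bears a second amino group, and next to C1 stands C8, the carbon of an aldehyde group, with one hydrogen and the doubly bonded O7. A carbon-oxygen bond forms, a carbon-carbon single bond becomes a double bond, a carbon-carbon double bond becomes a single bond and a carbon-oxygen double bond becomes a single bond: this pattern the step shares with the other members of its class, steps that start from one molecule, all from a public data set, all recomputed alike. The class takes in which changing bonds share an atom and leaves out all else in a structure; in size the members go up to 9 non-hydrogen atoms.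

The reactant is an open-chain aldehyde in which a double bond joins C2 to C1 and a single bond joins C1 to C8. O7 stands three bonds along the chain from C2. C2-O7 forms and closes a ring. C2-C1 drops to a single bond, C1-C8 rises to a double bond, and C8-O7 drops to a single bond. The product `N[C:1]1=[CH:8][O:7][C:2]1(N)O` is a four-membered ring of C2, C1, C8 and O7. In it C2 is a saturated carbon bearing the amino group, the hydroxyl group and O7, C1 bears its amino group on the new double bond, and C8 bears its hydrogen and O7.

Geometries from B3LYP-D3(BJ)/def2-SVP; on them electronic energies in the gas phase, barriers from the minimum at the reactant end of the path. From M06-2X/def2-TZVP to ωB97M-V/def2-TZVP this step's barrier goes from 49.5 kcal/mol to 47.7 kcal/mol: by -1.8 kcal/mol. For that change the class's median is -2.5 kcal/mol over 123 steps computed alike; eight of ten lie between -3.0 kcal/mol and -2.0 kcal/mol; this step lies over the upper end of that span. For a next step computed alike expect the barrier at ωB97M-V/def2-TZVP within 0.5 kcal/mol of its barrier at M06-2X/def2-TZVP plus the class's median: of the steps counted, eight of ten or more bear that out. With nothing added this step's barriers at M06-2X/def2-TZVP and at ωB97M-V/def2-TZVP lie 1.8 kcal/mol apart; adding the median gives 47.0 kcal/mol and leaves 0.7 kcal/mol: outside the allowance. The 123 steps counted include this step.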